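`[CH:4]#[N+:5][NH-:6].C/[N:3]=[CH:1]/CC(F)(F)F`

Student: Which bonds change when this nitrile imine meets this imine?

Tutor: Look at the ring of five atoms in the product, N3, C4, N5, N6 and C1, where the bonds change; the step as drawn is `[CH:4]#[N+:5][NH-:6].C/[N:3]=[CH:1]/CC(F)(F)F>>C[N:3]1[CH:4]=[N:5][NH:6][C@H:1]1CC(F)(F)F`. As drawn, from left to right, this step is a 1,3-dipolar cycloaddition of a nitrile imine to an imine. Take the left side atom by atom. The nitrile imine `[CH:4]#[N+:5][NH-:6]` is an open chain of three heavy atoms: C4 carries one hydrogen and is joined by a triple bond to N5, which bears the formal positive charge, and N6, at the other end, carries one hydrogen and the formal negative charge. The imine `C/[N:3]=[CH:1]/CC(F)(F)F` has a double bond between N3 and C1. N3 bears a methyl group, and C1 bears a hydrogen and a methylene with the trifluoromethyl group on it. The right side holds one molecule, `C[N:3]1[CH:4]=[N:5][NH:6][C@H:1]1CC(F)(F)F`. Two bonds are new there: C4-N3 forms between the carbon end of the chain and the imine nitrogen, and N6-C1 forms between the nitrogen end of the chain and the imine carbon. N3-C1 drops to a single bond. C4-N5 is drawn as a double bond in the product, where the nitrile imine has a triple bond. Both formal charges are gone from the product. C1 is drawn there as a stereocentre with a defined configuration.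

Energies, geometries and harmonic frequencies alike come from B3LYP-D3(BJ)/def2-SVP, gas phase; each reaction energy is the difference between the separate, relaxed molecules of the two sides: what the product side has, less what the reactant side has; in this class two molecules become one; 298.15 K, every species an ideal gas at 1 atm. For this step the calculation gives a reaction energy of -59.2 kcal/mol in electronic energy and of -40.4 kcal/mol in free energy: its correction is +18.8 kcal/mol. +14.1 kcal/mol is the entropy term by itself: two freely moving molecules have become one, which trades translation and rotation for vibration; the remaining +4.7 kcal/mol of the correction comes from zero-point energy and thermal enthalpy. Over all 22,021 computed steps in which two molecules become one, whatever their class, none larger than 28 non-hydrogen atoms, the median correction is +18.1 kcal/mol, four in five from +16.1 kcal/mol to +19.7 kcal/mol; a step of an unknown class can go by this: add 18.1 kcal/mol to its electronic reaction energy, give or take 2.0 kcal/mol. That count is mostly of cycloadditions, though, and a whole class of any kind can lie outside its margin, often at about 15 kcal/mol. Within the class, over 49 counted steps, the correction has its median at +19.2 kcal/mol; +18.1 kcal/mol to +20.5 kcal/mol holds four of five; this step's own correction lies inside that range. The class's rule gives a further step's reaction energy in free energy as its electronic reaction energy plus 19.2 kcal/mol, give or take 1.3 kcal/mol, that range's farthest reach from its median; such a margin covers the correction alone and says nothing of how accurate either reaction energy is. On this step the coarser rule gives -41.1 kcal/mol against -40.4 kcal/mol computed: 0.7 kcal/mol apart, inside the coarser rule's margin of 2.0 kcal/mol. The class's rule, worked likewise: -59.2 kcal/mol plus 19.2 kcal/mol gives -40.0 kcal/mol, 0.4 kcal/mol from the computed -40.4 kcal/mol, inside the class's margin of 1.3 kcal/mol; of the two the class's rule lands nearer.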